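In `CCS/[CH:1]=[CH:4]/[CH:2]=[CH2:5]` the ethylthio group sits on C1, one terminus of a four-carbon chain that runs C1, C4, C2, C5 and ends in the unsubstituted methylene carbon C5. In `O=C1OC(=O)[CH:3]=[CH:6]1` the two alkene carbons C3 and C6 belong to a five-membered anhydride ring, and each of them is attached to a carbonyl group. The product `CCS[C@H:1]1[CH:4]=[CH:2][CH2:5][C@@H:6]2C(=O)OC(=O)[C@H:3]12` shows what has to happen. C5-C6 forms and C1-C3 forms, so a new carbocycle is fused onto the anhydride ring. C5-C2 drops to a single bond, C4-C1 drops to a single bond and C6-C3 drops to a single bond, while C2-C4 rises to a double bond. At the transition state the reacting atoms form a ring of six atoms, and the arrangement treated is the exo one.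

How high is the saddle point, and above what? A single saddle point can carry several correct figures, and a convention has to be fixed at the outset: the level is ωB97M-V/def2-TZVP//B3LYP-D3(BJ)/def2-SVP in the gas phase and the energies are given in electronic energy, unless something else is named; a barrier is counted from the separated molecules. Under that convention the calculation gives a barrier in electronic energy above the separated molecules at ωB97M-V/def2-TZVP//B3LYP-D3(BJ)/def2-SVP in the gas phase that comes to 13.0 kcal/mol.

The starting point of the count comes next. The two partners can meet in a complex on the way to the saddle point, and this complex is a zero of its own. From there the same saddle point has a barrier in electronic energy above the complex of the two partners at ωB97M-V/def2-TZVP//B3LYP-D3(BJ)/def2-SVP in the gas phase that comes to 17.5 kcal/mol. How far apart do the two zeros lie at the level of the geometry? There, counted from the complex of the two partners the barrier in electronic energy at B3LYP-D3(BJ)/def2-SVP in the gas phase is 7.9 kcal/mol higher than counted from the separated molecules. One caution: in a basis of this size each partner borrows the other's basis functions once the two are close, which lowers the complex and the transition state by a few kcal/mol against the separated molecules (basis-set superposition).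

What do other levels make of the same geometries? Set side by side, the barrier in electronic energy above the separated molecules in the gas phase, always with the saddle point and the minima on both sides as optimised at B3LYP-D3(BJ)/def2-SVP, comes to 4.0 kcal/mol at B3LYP-D3(BJ)/def2-SVP, 4.1 kcal/mol at B3LYP-D3(BJ)/6-31G(d), 10.8 kcal/mol at ωB97X-D/6-311+G(d,p), 8.7 kcal/mol at ωB97X-D/def2-SVP and 13.0 kcal/mol at ωB97M-V/def2-TZVP. Each entry can also be read as a displacement from the geometry's own level. For the other double-zeta basis with the same functional, set against B3LYP-D3(BJ)/def2-SVP, B3LYP-D3(BJ)/6-31G(d)//B3LYP-D3(BJ)/def2-SVP moves the barrier, counted from the separated molecules, by 0.1 kcal/mol, which counts as about the same, both in electronic energy in the gas phase. With the functional exchanged and the basis kept, set against B3LYP-D3(BJ)/def2-SVP, ωB97X-D/def2-SVP//B3LYP-D3(BJ)/def2-SVP raises the barrier, counted from the separated molecules, by 4.7 kcal/mol, both in electronic energy in the gas phase. With that functional in its other basis, set against B3LYP-D3(BJ)/def2-SVP, ωB97X-D/6-311+G(d,p)//B3LYP-D3(BJ)/def2-SVP raises the barrier, counted from the separated molecules, by 6.8 kcal/mol, both in electronic energy in the gas phase.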